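One group is different between these two reactions: the aldehyde carries a difluoromethyl group in one and a propyl group in the other, and the diene stays as it is. The difluoromethyl member is drawn as `C1C[C:7](=[CH2:2])[C:4]1=[CH2:8].FC(F)[CH:1]=[O:6]>>FC(F)[C@@H:1]1[CH2:8][C:4]2=[C:7](CC2)[CH2:2][O:6]1`, and the propyl member as `C1C[C:7](=[CH2:2])[C:4]1=[CH2:8].CCC[CH:1]=[O:6]>>CCC[C@H:1]1[CH2:8][C:4]2=[C:7](CC2)[CH2:2][O:6]1`. Both start from the diene `C=C1CCC1=C`, which has two methylene ends on a four-membered ring. The aldehydes are `O=CC(F)F` and `CCCC=O`.

The changed group sits directly on C1, the aldehyde carbon, an atom that gains a bond. Two bonds form: C8-C1 at that carbon and C2-O6 at the aldehyde oxygen. C1-O6 drops to a single bond, C4-C7 rises to a double bond, and C8-C4 and C7-C2 drop to single bonds.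

With the group changed at C1, what happens to the barrier? Does the bond at C1 respond, or the bond at the oxygen, or neither? What charge does C1 carry at the transition state? And where does the step end?

The barrier comes to hand once its terms are clear. Unless something else is named, barriers are counted from the separated molecules and given in electronic energy, in the gas phase, at ωB97M-V/def2-TZVP//B3LYP-D3(BJ)/def2-SVP. With that settled, going from the difluoromethyl member to the propyl member raises the barrier in electronic energy above the separated molecules at ωB97M-V/def2-TZVP//B3LYP-D3(BJ)/def2-SVP in the gas phase by 9.1 kcal/mol, from 18.9 kcal/mol to 28.0 kcal/mol.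

Now each transition state. In the difluoromethyl member the reacting atoms form a ring of six atoms, exo with the difluoromethyl group as reference. In the propyl member the reacting atoms form a ring of six atoms, exo with the propyl group as reference.

By bond order is meant the Wiberg bond order in the IAO basis, by charge the IAO charge, at B3LYP-D3(BJ)/def2-SVP. Start at the atom that carries the change: in the calculation, the charge on C1 at the transition state of the difluoromethyl member, 0.11 e, is more negative than that at the transition state of the propyl member, 0.16 e.

That leaves the two forming bonds, C8-C1 and C2-O6, and the atoms C8, C2 and O6. Here the two members are about the same in the mean share of their change in bond order that the two forming bonds have made, the charge on C8, the charge on C2, the charge on O6 and the synchronicity, all at the transition state. As for the position along the path, the transition state is central in both members.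

Where does the step end? The products are `FC(F)[C@@H:1]1[CH2:8][C:4]2=[C:7](CC2)[CH2:2][O:6]1` and `CCC[C@H:1]1[CH2:8][C:4]2=[C:7](CC2)[CH2:2][O:6]1`, each with a six-membered ring holding the oxygen, fused to the four-membered ring at C4 and C7. For these two products, the reaction energy in electronic energy between the separate, relaxed molecules of the two sides at ωB97M-V/def2-TZVP//B3LYP-D3(BJ)/def2-SVP in the gas phase for the difluoromethyl member, -30.3 kcal/mol, is lower than that for the propyl member, -23.0 kcal/mol.

Finally, the barriers once again, with the method that gave the geometries: the barrier in electronic energy above the separated molecules at B3LYP-D3(BJ)/def2-SVP in the gas phase for the difluoromethyl member, 12.1 kcal/mol, is lower than that for the propyl member, 22.4 kcal/mol.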